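The methoxymethyl member: `COC/[N:5]=[C:4](\C)[O:8][C:2](C)=O>>COC[N:5]([C:4](C)=[O:8])[C:2](C)=O`

The 2-furyl member: `C[C:2](=O)[O:8]/[C:4](C)=[N:5]/c1ccco1>>C[C:2](=O)[N:5](c1ccco1)[C:4](C)=[O:8]`

The two reactions drawn here belong to one class: read from left to right, each is a Mumm rearrangement.

The reacting core stays the same in the methoxymethyl member and the 2-furyl member. Each reactant has a central carbon, C4, carrying a methyl group, a double bond to N5 and a single bond to O8. O8 is also bonded to C2, the carbonyl carbon of an acetyl group. In both reactions that acetyl group passes from oxygen to nitrogen: N5-C2 forms and O8-C2 breaks. C4-O8 rises to a double bond, and C4-N5 drops to a single bond. The one group that differs is the substituent on N5, an atom that gains a bond. In the methoxymethyl member it is joined to N5 through its methylene carbon, with the methoxy oxygen on that carbon. The 2-furyl group is a five-membered ring of four carbons and one oxygen. It is joined to N5 through the ring carbon next to the ring oxygen. In each product, N5 is bonded to C2, to C4 and to the varied group, and carries two acetyl groups. O8 ends up as the carbonyl oxygen on C4.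

The two barriers have one kind of zero: the reactant at its lowest located minimum; the kind of energy and the level stay the same throughout: electronic energy, at B3LYP-D3(BJ)/def2-SVP; both media are asked on one set of geometries, optimised in the gas phase; which barrier is the lower is said only for gaps over 1.0 kcal/mol.

In the gas phase one finds a barrier of 16.4 kcal/mol for the methoxymethyl member and of 19.3 kcal/mol for the 2-furyl member; the gap is 2.9 kcal/mol, and the lower barrier is the methoxymethyl member's.

For the methoxymethyl member the barrier in a conductor-like polarizable continuum model of toluene is 16.3 kcal/mol, for the 2-furyl member it is 19.0 kcal/mol, a gap of 2.7 kcal/mol with the methoxymethyl member as the lower.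

The methoxymethyl member's barrier moves by -0.1 kcal/mol from the gas phase to the conductor-like model of toluene, the 2-furyl member's by -0.3 kcal/mol; taken as the 2-furyl member's barrier less the methoxymethyl member's, the gap is +2.9 kcal/mol in the gas phase and +2.7 kcal/mol in the conductor-like model of toluene, a move of 0.2 kcal/mol.

With 136 pairs of 109 reactions of this class counted, a barrier's move has a median size of 0.3 kcal/mol, a gap's move one of 0.3 kcal/mol, and eight of ten gaps move by no more than 0.5 kcal/mol; 70 of the pairs have a gap that is called in the gas phase: in the conductor-like model of toluene the order is kept in 61 of these, turned round in none and too close to call in 9; the count holds this pair too.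

As for a further pair of this class, the gap in the gas phase carries over to the conductor-like model of toluene as it is, within 0.5 kcal/mol in eight cases of ten; the barriers themselves move no further in this class: 0.3 kcal/mol in the median against 0.3 kcal/mol; what is counted is how the change of medium carries through a pair, not the error of the continuum model.

Here the gap moves by 0.2 kcal/mol and so lies within the 0.5 kcal/mol that eight of ten keep; the pair's order holds: the methoxymethyl member has the lower barrier in the gas phase and in the conductor-like model of toluene.

How often such an estimate holds was counted on some computed cases of the class; for further cases it may hold less often.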